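`COC(=O)[C:5]1=[C:1](c2ccc(C#N)cc2)[N:2](C)[C:4](=[O:7])[C:3]1=[O:10]>>COC(=O)[C:5](/[C:1](c1ccc(C#N)cc1)=[N:2]/C)=[C:3]=[O:10].[C-:4]#[O+:7]`

`COC(=O)[C:5]1=[C:1](C(F)(F)F)[N:2](C)[C:4](=[O:7])[C:3]1=O>>COC(=O)[C:5](/[C:1](C(F)(F)F)=[N:2]/C)=[C:3]=O.[C-:4]#[O+:7]`

Read from left to right, both reactions drawn here are of one class: each is a loss of carbon monoxide from a pyrrole-2,3-dione to an imidoylketene.

The single change between the two structures is the group on C1: the 4-cyanophenyl member carries a 4-cyanophenyl ring at that carbon, the trifluoromethyl member a trifluoromethyl group. Each reactant is built on a five-membered ring of one nitrogen and four carbons. Going round that ring, N2 bears a methyl group and is joined to C1 and to C4; C4 is a carbonyl carbon, double-bonded to O7; C3, its neighbour, is a second carbonyl carbon; C5 carries a methyl ester group and stands in a double bond to C1.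

In both members two bonds break, N2-C4 and C4-C3, which releases C4 and O7 as carbon monoxide, and C4-O7 becomes the triple bond of that molecule. The ring opens to a chain. N2-C1 rises to a double bond, and N2 becomes an imine nitrogen with its methyl group. C5-C1 drops to a single bond. C3-C5 rises to a double bond, and C3 becomes the ketene carbon, still bound to its oxygen.

The varied group remains on C1 from reactant to product. C1 is an end of neither breaking bond; it stands next to N2, one end of N2-C4, and it is itself an end of N2-C1 and C5-C1. The products are carbon monoxide and, in each member, an open-chain imine with the ketene unit and the ester group on C5.

All barriers here are electronic energies from one level, B3LYP-D3(BJ)/def2-SVP; for either member a barrier is the height above the reactant at its lowest located minimum; gaps of 1.0 kcal/mol or less are left uncalled; both media use one set of geometries, optimised in the gas phase. The barriers in the gas phase are 44.8 kcal/mol for the 4-cyanophenyl member and 43.3 kcal/mol for the trifluoromethyl member, a gap of 1.5 kcal/mol with the trifluoromethyl member as the lower. In a conductor-like polarizable continuum model of toluene the barrier is 47.7 kcal/mol for the 4-cyanophenyl member and 45.3 kcal/mol for the trifluoromethyl member; the gap is 2.4 kcal/mol, and the lower barrier is the trifluoromethyl member's. The change from the gas phase to the conductor-like model of toluene moves the 4-cyanophenyl member's barrier by +2.9 kcal/mol and the trifluoromethyl member's by +2.0 kcal/mol: the gap (the trifluoromethyl member's barrier less the 4-cyanophenyl member's) goes from -1.5 kcal/mol to -2.4 kcal/mol and so moves by 0.9 kcal/mol. Across 202 counted pairs of 139 reactions in this class, the median size of a barrier's move is 2.7 kcal/mol, that of a gap's move 0.4 kcal/mol; 0.9 kcal/mol or less is the move of eight gaps in ten; the order that is called in the gas phase, in 139 pairs, stands in the conductor-like model of toluene in 134, is turned round in none and is too close to call in 5; this pair is one of those counted. Where a further pair of the class comes in, take the gap in the gas phase as the estimate of the gap in the conductor-like model of toluene, usually to within 0.9 kcal/mol; a barrier by itself moves by 2.7 kcal/mol in the median, at least twice as far as a gap (0.4 kcal/mol); these numbers are on the change of medium alone, not on how true the continuum model is. With 0.9 kcal/mol, the move of this pair's gap lies within the allowance of 0.9 kcal/mol; the order of the two holds, with the trifluoromethyl member the lower in the gas phase as in the conductor-like model of toluene.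

How often such an estimate holds was counted on some computed cases of the class; for further cases it may hold less often.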